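Which bonds have to be made and which have to be broken when two ketene molecules combine in `CS[CH:5]=[C:2]=O.CS[CH:7]=[C:6]=O>>CS[C@H:5]1[C:2](=O)[C@H:7](SC)[C:6]1=O`?

Two bonds have to be made, C5-C6 and C2-C7. No atom leaves its partner: C5-C2 drops to a single bond, and C7-C6 drops to a single bond. The step drawn here, read from left to right, is a [2+2] cycloaddition of two ketenes to a cyclobutane-1,3-dione.

The left side holds one compound twice, `CSC=C=O`, and the labels tell the two molecules apart: `CS[CH:5]=[C:2]=O` and `CS[CH:7]=[C:6]=O`. Each molecule is a ketene with a methylsulfanyl group on its end carbon. Sulfur is attached to C5 in one molecule and to C7 in the other, and each of these two carbons also carries one hydrogen. C2 and C6 are the central ketene carbons, each with a doubly bonded oxygen and no hydrogen. The new bonds pair the end carbon of one molecule with the central carbon of the other: C5 with C6, and C7 with C2.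

The right side is a single molecule, `CS[C@H:5]1[C:2](=O)[C@H:7](SC)[C:6]1=O`, with a four-membered ring made of carbon atoms alone and two ketone groups on opposite corners. In it, C5 and C7 are each drawn as a stereocentre, bonded to sulfur, hydrogen and two carbonyl carbons.

The energies are electronic, in the gas phase; reaction energies are differences between the separate, relaxed molecules of the two sides; one set of geometries, optimised at B3LYP-D3(BJ)/def2-SVP, serves both levels. From B3LYP/def2-SVP to B3LYP-D3(BJ)/def2-SVP this step's reaction energy goes from -17.4 kcal/mol to -24.8 kcal/mol; that is a shift of -7.4 kcal/mol. Within the class, over 52 counted steps, the shift has its median at -7.3 kcal/mol; -7.9 kcal/mol to -5.2 kcal/mol holds eight of ten; this step, one of those counted, lies inside that span. For a further step of this class, the class's rule gives its reaction energy at B3LYP-D3(BJ)/def2-SVP as the one at B3LYP/def2-SVP less 7.3 kcal/mol; the margin is 2.1 kcal/mol, as far as that span reaches from the median; the margin tells how well the one level can stand in for the other in this class, not how accurate either is. On this step: -17.4 kcal/mol less 7.3 kcal/mol gives -24.7 kcal/mol; at B3LYP-D3(BJ)/def2-SVP the calculation gives -24.8 kcal/mol; the difference, 0.1 kcal/mol, is inside the margin.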